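`c1cc[cH:6][c:8]([c:4]1[F:7])-[c:1]1[n:2]oc2[c:5]1[cH:3]cc(OCC(=O)O)c2Cl`

I start with the rings. A benzene ring is fused to a five-membered ring in which an oxygen is bonded to N2, and C1 of that five-membered ring carries a second benzene ring through a single bond. `c1cc[cH:6][c:8]([c:4]1[F:7])-[c:1]1[n:2]oc2[c:5]1[cH:3]cc(OCC(=O)O)c2Cl` The fused benzene ring also holds a chlorine and, on the carbon beside it, an oxygen-linked chain that ends in a carboxylic acid. H3 sits on that same ring, on the carbon bonded to C5. No bond forms or breaks, and start and end are drawn alike. I watch the bond C1-C8, which joins the two ring systems. The source of both geometries and energies is OrbMol v2 (a neural network potential). I picture the two ring systems as they move. The motion is a rotation around the bond linking two aromatic rings, through the flat form. Of the four atoms beside the axis, C5 belongs to a fused ring, N2 is bare, C4 bears a fluorine and C6 bears a hydrogen.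

The drawing leaves me with questions. Which atoms meet at the saddle point? Which contacts tighten on each edge? Does the axis stretch, and does the angle at C8 open? What does the passage cost, and does either end lie below the other?

I follow the angles first. The twist about C1-C8 runs from about 45° through 0° at the saddle point to about 45°. The dihedral angle C5-C1-C8-C4 measures 180° in the transition state. At the saddle point C5 faces C6 and N2 faces C4. Then I check each edge. On the edge where C5 faces C6, the closest contact at the saddle point is H3···H6 at 1.90 Å. Where N2 passes C4, N2···F7 closes to 2.61 Å at the saddle. Now I turn to the frame around the axis. C1-C8 is 1.47 Å before the turn, 1.48 Å at the saddle and 1.47 Å after the turn. The angle C1-C8-C6 runs from 120° before the turn to 121° at the saddle and to 120° after the turn. The potential mimics ωB97M-V with def2-TZVPD. I come to the energies last. Barriers start from the starting form, in gas-phase electronic energy. The passage costs a 2.7 kcal/mol barrier. The path began from one initial conformer. The end minus the start is 0.0 kcal/mol, too little to call one the lower. Only this passage was computed, not the one that brings C5 past C4.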